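What sits at the reacting atoms, as drawn? The reaction is `C[c:1]1oc(=O)[cH:3][cH:8][cH:6]1.CO[C:9]#[C:4]C>>CO[C:9]1=[C:4](C)[C@:1]2(C)OC(=O)[C@H:3]1[CH:8]=[CH:6]2`.

The step drawn here, read from left to right, is a Diels-Alder reaction of a 2-pyrone with an alkyne.

In the pyrone `C[c:1]1[cH:6][cH:8][cH:3]c(=O)o1`, C1 carries a methyl group and is bonded to the ring oxygen, while C3 carries a hydrogen and is bonded to the carbonyl carbon. In the alkyne `C[C:4]#[C:9]OC`, C9 carries a methoxy group and C4 carries a methyl group.

Which atoms of the two molecules become bonded? Two bonds form, C3-C9 and C1-C4. The methoxy-bearing alkyne carbon is joined to the ring carbon beside the carbonyl carbon, and the methyl-bearing alkyne carbon is joined to the methyl-bearing ring carbon.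

What happens to the bonds of the reacting carbon chain? C3-C8 drops to a single bond, C6-C1 drops to a single bond, and C8-C6 rises to a double bond. C9-C4, a triple bond in the alkyne, is a double bond in the product `COC1=C(C)[C@@]2(C)C=C[C@@H]1C(=O)O2`.

What links C1 and C3 in that product? Three bridges do: one through the ring oxygen and the carbonyl carbon, one through C6 and C8, and one through C4 and C9.

Every barrier here is an electronic energy at B3LYP-D3(BJ)/def2-SVP; each barrier stands above the separated molecules; nothing was optimised in a solvent model: the gas-phase geometries are kept, and the energy in such a model is computed on them as they are. From the gas phase to a conductor-like polarizable continuum model of toluene this step's barrier goes from 21.1 kcal/mol to 22.1 kcal/mol; that makes a shift of +1.0 kcal/mol. Looking at all 389 counted steps of this class, the shift of the barrier has +0.7 kcal/mol as its median and +0.3 kcal/mol to +1.2 kcal/mol as the span of eight in ten; this step belongs to those counted and lies within that span. If a further step of this class is in question, the class's rule gives that step's barrier in the conductor-like model of toluene as the one in the gas phase plus 0.7 kcal/mol, in most cases within 0.5 kcal/mol, the span's greatest distance from the median; the margin is as wide as the shift scatters in the class and says nothing of a model's accuracy; with 0.5 kcal/mol of margin on 0.7 kcal/mol, eight cases of ten share the sign of the shift, while its size runs from +0.3 kcal/mol to +1.2 kcal/mol. This step's barrier by the rule is 21.1 kcal/mol plus 0.7 kcal/mol, which is 21.8 kcal/mol, and the calculation in the conductor-like model of toluene has 22.1 kcal/mol; the gap, 0.3 kcal/mol, lies inside the margin; the barrier in the gas phase, left as it is, lies 1.0 kcal/mol from the value computed in the conductor-like model of toluene.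

How often such an estimate holds was counted on some computed cases of the class; for further cases it may hold less often.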